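`Fc1ccc([C:6]#[N+:8][O-:3])cc1.C[C:4]#[C:1]CO`

Five reacting atoms, C6, N8, O3, C4 and C1, make up the ring in which the bonds change at the saddle point, and the labels in the reaction mark them: `Fc1ccc([C:6]#[N+:8][O-:3])cc1.C[C:4]#[C:1]CO>>C[c:4]1[o:3][n:8][c:6](-c2ccc(F)cc2)[c:1]1CO`

The step drawn here, read from left to right, is a 1,3-dipolar cycloaddition of a nitrile oxide to an alkyne.

As a synthetic chemist, I start with the two partners. The nitrile oxide is a three-atom unit: C6 is triple-bonded to N8, and N8 is singly bonded to O3. As drawn, N8 carries a formal positive charge and O3 a formal negative charge. C6 carries a benzene ring with a fluorine atom in the para position, and that ring is the only substituent on the unit. O3 is the other end of the unit and carries nothing further.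

The alkyne is a small molecule with two different ends. C4 and C1 share the triple bond. C4 carries a methyl group, while C1 carries a hydroxymethyl group, which is a methylene carbon with a hydroxyl group on it. The alkyne can therefore meet the nitrile oxide in two orientations, and the product as drawn comes from the one that pairs C6 with C1 and O3 with C4.

Two new bonds are needed, and no bond breaks outright. C6-C1 forms between the carbon end of the nitrile oxide and the alkyne carbon with the hydroxymethyl group. O3-C4 forms between the oxygen end and the alkyne carbon with the methyl group. C6-N8 and C1-C4, each a triple bond in its starting molecule, become bonds of the new ring.

The product is a single neutral molecule with a new five-membered ring containing adjacent oxygen and nitrogen atoms, and the formal charges of the nitrile oxide are gone. In that ring, C6 bears the fluorophenyl group, C1 the hydroxymethyl group and C4 the methyl group.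

Both barriers count from the separated molecules, at B3LYP-D3(BJ)/def2-SVP, with geometries and harmonic frequencies of that level, as ideal gases at 298.15 K and 1 atm each; in this class two molecules meet at the saddle point.

A Gibbs free energy of activation adds to the electronic barrier the changes in zero-point energy, thermal enthalpy and, times minus the temperature, entropy.

A correction of +13.3 kcal/mol leads from 11.1 kcal/mol in electronic energy to 24.4 kcal/mol in free energy.

By itself the entropy term is +13.1 kcal/mol: two molecules that moved freely are one unit at the saddle point, and that motion is now vibration.

118 reactions of the class are counted: their median correction is +13.4 kcal/mol, and four of five run from +11.8 kcal/mol to +15.2 kcal/mol; here it lies inside that range.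

Among these reactions a correction of +13.4 kcal/mol brought the electronic barrier to the one in free energy, within a margin of 1.8 kcal/mol, in at least four cases in five.

11.1 kcal/mol plus 13.4 kcal/mol makes 24.5 kcal/mol; computed: 24.4 kcal/mol; the gap, 0.1 kcal/mol, lies inside the margin.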